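Which bonds change in the step `C(C)C[NH2+:6][C@]([O-:2])([C@@H]1C[C@@]2(C=C[C@@H](O)[C@@H](C2)O1)C(O)=O)OCC(F)(F)F.[O:4]=[c:10]1[nH:9]cccc1>>O[C@@H]1C=C[C@@]2(C(=O)O)C[C@H](O[C@@H]1C2)[C@@](OCC(F)(F)F)([OH:2])[NH:6]CCC.c1ccc[n:9][c:10]1[OH:4]`, what does its transition state look like, and how high is its barrier?

As drawn, one tetrahedral carbon of the substrate bears four groups: the oxygen O2 with a formal negative charge, the nitrogen N6 with a formal positive charge, a trifluoroethoxy group and a ring carbon of the bicyclic part. N6 also carries a propyl group and two hydrogens, one of them H6. In the pyridone, the ring nitrogen N9 carries H9 and is bonded to C10, and C10 carries the oxygen O4. Two bonds have to form, O2-H9 and H6-O4, and two have to break, N6-H6 and N9-H9. O4-C10 is drawn double in the pyridone and single in the ring product. In the other product, O2 is a hydroxyl oxygen, N6 is a neutral amine nitrogen, and neither carries a formal charge.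

What happens here is a proton relay by way of 2-pyridone that turns a zwitterionic tetrahedral adduct into the neutral one.

For the comparison of bonds below, the bond orders are Wiberg's, from GFN2-xTB.

The forecaster reasoned that a charge-separated adduct should be poorly stabilised. It reasoned that O2 would be a powerful base and the ammonium centre at N6 a good acid. It judged that the cost of forming the less favoured pyridone tautomer would be small against the gain from removing the charge separation. It expected the barrier to reflect mainly the reorganisation of the two strong contacts between the partners. The forecaster argued that the two protons should move unequally. It reasoned that O2 would be the strongest driving site, so H9 should lead. H6 should then move onto O4 as negative charge builds there. At the transition state, H9 would be past its midpoint. N9-H9 should be stretched beyond normal, and O2-H9 should be the shorter of the two but incomplete.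

The bonds to H9 have their reference values in N9-H9 measuring 1.05 Å in the path's first minimum and O2-H9 measuring 0.99 Å at the path's end. For the bonds to H6, the counterparts are N6-H6 measuring 1.04 Å at the path's reactant end and H6-O4 measuring 1.00 Å at the product end.

The four changing bonds to hydrogen come out with O2-H9 measuring 1.13 Å and H6-O4 at 1.45 Å and N6-H6 at 1.12 Å and N9-H9 at 1.37 Å in the transition structure. The guess of 1.20 Å for O2-H9 lay 0.07 Å too long. On the side of the ring nitrogen, the guess of 1.30 Å for N9-H9 came out 0.07 Å too short.

The bonds to H9 carry an O2-H9 bond order of 0.52 and an N9-H9 bond order of 0.34. Those to H6 carry an H6-O4 bond order of 0.22 and an N6-H6 bond order of 0.66. The ring carbon C10 and its oxygen share an O4-C10 bond order of 1.36.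

How high is the saddle point, then?

A neural network potential named OrbMol v2 gave both energies and geometries. For the energies, the measure is gas-phase electronic energy, from the reactant-side minimum, save where noted; at the reactant end the molecules lie together as a single complex. The step has a barrier that comes to 4.7 kcal/mol. The blind forecast of 3.0 kcal/mol for the barrier ended up 1.7 kcal/mol too low. For the balance of the whole step, the calculation yields a reaction energy of -1.7 kcal/mol from one end of the path to the other, with the products still together as one complex. A single initial conformer lies behind the barrier. The potential stands in for ωB97M-V in def2-TZVPD. A shift fitted to DFT on steps of this kind lowered the energy of the saddle point by three tenths of a kcal/mol.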